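`CCO[C:5]1=[CH:10][CH:2]=[C:6](C)[CH2:1][CH2:11]1.[CH:7]#[CH:3]`

Bonds to make are H1-C7 and H11-C3, bonds to break are H1-C1 and C11-H11, and the reaction that holds them is `CCO[C:5]1=[CH:10][CH:2]=[C:6](C)[CH2:1][CH2:11]1.[CH:7]#[CH:3]>>CCO[c:5]1[cH:10][cH:2][c:6](C)[cH:1][cH:11]1.[CH2:7]=[CH2:3]`. The step drawn here, read from left to right, is a transfer of two hydrogens from a cyclohexadiene to an alkyne, drawn as one step. The left side has ethyne and a cyclohexadiene, a ring of six carbons with an ethoxy group and a methyl group on it. Going round that ring: C5 carries the ethoxy group and is double-bonded to C10, C10 joins C2 by a single bond, C2 is double-bonded to C6, C6 carries the methyl group, then C1 and C11 close the ring back to C5. The right side has ethene and a benzene ring with the ethoxy group on C5 and the methyl group on C6, para to each other. On the left, C1 and C11 are neighbouring methylene carbons with two hydrogens each; C1 is bonded to C6 and C11 to C5. H1 passes from C1 to C7, and H11 passes from C11 to C3, one hydrogen to each alkyne carbon. C1-C11, C1-C6, C11-C5 and C10-C2, single bonds in the diene, gain double-bond character in the benzene ring. C2-C6 and C5-C10, double bonds on the left, are benzene ring bonds on the right. C7-C3 is a triple bond in ethyne and a double bond in ethene. By reaction energy is meant the difference between the separate, relaxed molecules of the two sides; the two levels differ in how the energy is computed, not in the structures: the geometries are those of B3LYP-D3(BJ)/def2-SVP; the energies are electronic, in the gas phase. The reaction energy of this step is -50.4 kcal/mol at B3LYP-D3(BJ)/def2-SVP, -49.5 kcal/mol at B3LYP-D3(BJ)/def2-TZVP: the reaction energy shifts by +0.9 kcal/mol. Within the class, over 46 counted steps, the median shift is +0.9 kcal/mol and eight of ten fall between +0.6 kcal/mol and +1.4 kcal/mol; among those counted, this step lies inside that span. As to a further step of the class, the reaction energy at B3LYP-D3(BJ)/def2-TZVP is estimated as the one at B3LYP-D3(BJ)/def2-SVP plus 0.9 kcal/mol, give or take 0.5 kcal/mol, as far as that span reaches from the median; the margin is on the shift between the two levels alone, not on how accurate either level is; in this class the margin exceeds half of the median shift (0.5 kcal/mol against 0.9 kcal/mol): eight of ten counted steps shift the same way, by anything from +0.6 kcal/mol to +1.4 kcal/mol, so the rule gives the direction rather than the size. Worked on this step, -50.4 kcal/mol plus 0.9 kcal/mol makes -49.5 kcal/mol: the value at B3LYP-D3(BJ)/def2-TZVP, to the tenth; without the median shift the two values lie 0.9 kcal/mol apart.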